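Notes to self on the loss of nitrous acid from `C/C(O)=C(\N)N=O`, labelled `C/[C:3]([OH:1])=[C:7](\N)[N:9]=O`.

The forecaster thought at once of a four-centre fragmentation. That much can be read off the drawing. C3 carries the hydroxyl oxygen O1. C7 carries the nitroso nitrogen N9 and also an amino group. To reach `C[C:3]#[C:7]N` and `O=[N:9][OH:1]`, C3-O1 breaks, C7-N9 breaks and O1-N9 forms. The four reacting atoms C3, C7, N9 and O1 make up a ring of four at the transition state.

Now the reasoning toward the barrier. The forecaster argued that the two breaking sigma bonds and the one forming sigma bond could not all be well aligned in such a small ring, so the elimination should be intrinsically costly. Two things were expected to soften the cost. The forecaster reasoned that the nitroso nitrogen would accept the lone pair of the hydroxyl oxygen, so that the closing of the oxygen-nitrogen bond would have nucleophilic character. The forecaster held that the amino group would push electron density toward the nitroso group, that this would weaken the carbon-nitrogen bond to the nitroso group, and that it would stabilise positive charge on the carbon skeleton while the hydroxyl group leaves. With cost and relief weighed up, a costly but softened climb was what the forecaster expected.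

On the position of the saddle point, the forecaster judged that the reaction should be uphill. It reasoned that a conjugated enol would be traded for a triple bond, and that two sigma bonds would be spent for one. From this the forecaster concluded that the transition state should lie toward the product side. Accordingly the carbon-nitrogen bond was expected to be largely broken there, and the new oxygen-nitrogen contact was expected to be fairly short already.

Geometry from the calculation next. The starting minimum has C7-N9 at 1.40 Å at the reactant end of the path and C3-O1 at 1.34 Å. The calculation gives 1.84 Å for O1-N9 and 1.95 Å for C7-N9 and 2.11 Å for C3-O1 at the transition state. For reference on the new bond, the calculation puts O1-N9 at 1.40 Å at the product end of the path.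

How far has each bond changed at that point? A convention comes in here: bond orders are Wiberg bond orders in the IAO basis and charges are IAO charges, at B3LYP-D3(BJ)/def2-SVP. The calculation finds that C3-O1 has covered 78% of the way to its product bond order at the transition state, and that C7-N9 has covered 64% of the way to its product bond order. For the new bond, O1-N9 has covered 51% of the way to its product bond order. As an overall figure, on average the three forming and breaking bonds stand at 64% of their change in bond order. The carbon-carbon bond of the ring shows a C7-C3 bond order of 2.12. On the course of the path, the path runs in two stages through a single transition state, with no minimum between them.

Charges on the migrating oxygen: the calculation gives a charge of -0.41 e on O1 at the reactant end of the path and a charge of -0.59 e on O1 at the transition state.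

Energies now, with the convention stated once: barriers are counted from the minimum at the reactant end of the path; unless something else is named they are given in electronic energy, in the gas phase, at M06-2X/def2-TZVP//B3LYP-D3(BJ)/def2-SVP. The calculation gives a 92.6 kcal/mol barrier in electronic energy above the minimum at the reactant end of the path at M06-2X/def2-TZVP//B3LYP-D3(BJ)/def2-SVP in the gas phase. For the whole step the calculation gives a reaction energy of 43.5 kcal/mol in electronic energy between the minima at the two ends of the path at M06-2X/def2-TZVP//B3LYP-D3(BJ)/def2-SVP in the gas phase.

Verdicts, item by item. On the position of the saddle point: the blind forecast that the transition state would be late holds: the transition state is late. On the new bond: the blind forecast of 1.80 Å for O1-N9 at the transition state came out 0.04 Å too short, which counts as a hit. On the bond to the nitroso nitrogen: the forecast of 2.00 Å for C7-N9 came out 0.05 Å too long, which counts as a hit. On the energy: the blind forecast of 52.0 kcal/mol for the barrier in electronic energy above the minimum at the reactant end of the path at M06-2X/def2-TZVP//B3LYP-D3(BJ)/def2-SVP in the gas phase came out 40.6 kcal/mol too low.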